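Which molecules stand on the two sides of this step, and which bonds differ between those sides, atom by atom?

In ethanol, `C[CH2:8][OH:7]`, C8 bears a methyl group, the hydroxyl oxygen O7 and two hydrogens, one of them H8, and H7 sits on O7. In the imine `C/[N:3]=[CH:4]/c1ccoc1`, N3 bears a methyl group, while C4 bears one hydrogen and a furan ring, attached through a ring carbon that is not adjacent to the ring oxygen. The product side holds acetaldehyde, `C[CH:8]=[O:7]`, and the amine `C[NH:3][CH2:4]c1ccoc1`. The step drawn here, read from left to right, is an uncatalysed transfer of two hydrogens from an alcohol to an imine.

H8 passes from C8 to C4: H8-C8 breaks and H8-C4 forms. H7 passes from O7 to N3: O7-H7 breaks and H7-N3 forms. C8-O7 rises to a double bond, and C4-N3 drops to a single bond. In acetaldehyde, C8 bears the methyl group and one hydrogen besides O7. In the amine, C4 is a methylene carbon between N3 and the furan ring, and N3 bears the methyl group, C4 and the former H7.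

Both levels are run on one set of geometries, from B3LYP-D3(BJ)/def2-SVP; a reaction energy is the difference between the separate, relaxed molecules of the two sides; the comparison is of electronic energies in the gas phase. The reaction energy of this step is -0.7 kcal/mol at M06-2X/def2-TZVP, -2.3 kcal/mol at ωB97M-V/def2-TZVP; that is a shift of -1.6 kcal/mol. Among the 168 steps counted for this class, shifts run from -1.6 kcal/mol to -0.9 kcal/mol in eight cases of ten, with a median of -1.2 kcal/mol; this step, one of those counted, lies at the lower end of that span. As to a further step of the class, take 1.2 kcal/mol off the value at M06-2X/def2-TZVP, and the result estimates its reaction energy at ωB97M-V/def2-TZVP, with a margin of 0.4 kcal/mol, as far as that span reaches from the median; such a margin covers the move from one level to the other and says nothing of the error left at the second. On this step: -0.7 kcal/mol less 1.2 kcal/mol gives -1.9 kcal/mol, against -2.3 kcal/mol at ωB97M-V/def2-TZVP, 0.4 kcal/mol away, inside the margin.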